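The forecaster thought at once of a ring closure between two small molecules. Partner A is `COC(=O)[CH:8]=[N+:3]=[N-:1]`, which bears N1, N3 and C8, and partner B is `[CH2:9]=[CH:2]N(C)C`, which bears C2 and C9. As drawn, C8 carries the ester group and is joined to N3, which in turn is joined to the end nitrogen N1. In the other molecule C2 carries the dimethylamino group, and C9 is the methylene end of the double bond. The new bonds are C8-C9 and N1-C2, so the product is a five-membered ring that keeps a double bond between its two nitrogen atoms.

The forecaster reasoned that the ester group would pull electron density away from C8 and leave that carbon open to attack, but was probably mistaken about the site, since in a diazo group the carbon is the nucleophilic end and nucleophiles usually attack the end nitrogen. It reasoned that the dimethylamino group would push density into the double bond and make C9 the attacking carbon. The contact between these two carbons was therefore expected to be the main one, and the forecaster expected it to be the tighter of the two contacts at the saddle point. The contact of the end nitrogen with the aminated carbon was thought to be weaker and more remote, so that distance should still be very long. Two partners that suit each other this well should meet only a low barrier, the forecaster argued. It also assumed that the complex of the two would already be somewhat stabilised. With a low barrier and much energy to be released on making two single bonds, the forecaster concluded that the saddle point should come early, with the ring still unlike the product.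

Now to the optimised saddle point, where the reacting atoms form a ring of five atoms, with the ester carbonyl group s-cis to the C8-N3 double bond. The carbon-carbon contact comes out as C8-C9 at 2.12 Å at the transition state. The forecast of 2.15 Å for C8-C9 was 0.03 Å too long, which counts as a hit. For the nitrogen end, the same structure has N1-C2 at 2.34 Å. On this distance, the forecast of 2.75 Å for N1-C2 was 0.41 Å too long. For scale, the finished ring shows C8-C9 at 1.52 Å at the product end of the path and N1-C2 at 1.51 Å.

How far have the two bonds come in terms of bond order? A word on definitions: bond orders are Wiberg bond orders in the IAO basis and charges are IAO charges, at B3LYP-D3(BJ)/def2-SVP. By that count, C8-C9 has covered 42% of the way to its product bond order at the transition state, and N1-C2 has covered 31% of the way to its product bond order. On average the two forming bonds stand at 37% of their change in bond order. As for where the saddle point lies on the path, the blind forecast that the transition state would be early holds: this is an early transition state.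

That leaves the height of the climb. For the energies, the level is ωB97X-D/def2-TZVP//B3LYP-D3(BJ)/def2-SVP in the gas phase and the energies are given in electronic energy, unless something else is named; a barrier is counted from the complex of the two partners. Part of the cost lies in bending the two molecules: the electronic distortion energy of partner B at B3LYP-D3(BJ)/def2-SVP in the gas phase, 8.1 kcal/mol, is smaller than that of partner A, 29.0 kcal/mol. Against this the calculation sets an electronic interaction energy of -21.0 kcal/mol between the two distorted partners at the transition state at B3LYP-D3(BJ)/def2-SVP in the gas phase. Counted from the two free molecules, there is a 16.2 kcal/mol barrier in electronic energy above the separated molecules at B3LYP-D3(BJ)/def2-SVP in the gas phase. The ring closure ends with a -21.1 kcal/mol reaction energy in electronic energy between the minima at the two ends of the path at ωB97X-D/def2-TZVP//B3LYP-D3(BJ)/def2-SVP in the gas phase. The climb itself comes out as a 29.4 kcal/mol barrier in electronic energy above the complex of the two partners at ωB97X-D/def2-TZVP//B3LYP-D3(BJ)/def2-SVP in the gas phase. The blind forecast of 11.0 kcal/mol for the barrier in electronic energy above the complex of the two partners at ωB97X-D/def2-TZVP//B3LYP-D3(BJ)/def2-SVP in the gas phase was 18.4 kcal/mol too low.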